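A: Here is `[CH2:1]=[N+:3]([CH3:5])O[O-:6]` going to `[CH2:1]=[N:3]O[O:6][CH3:5]`. The forecaster thought at once of a methyl group moving within one molecule. As drawn, C5-N3 breaks and C5-O6 forms. N3 carries the formal positive charge and O6 the formal negative one.

B: And what ring do the reacting atoms make on the way?

A: A ring of four atoms: C5, N3, the inner oxygen and O6. The forecaster reasoned that the migrating carbon would have to bridge both ends of that ring. It expected such a cramped arrangement to cost energy compared with an open displacement.

B: What did it set against that cost?

A: The forecaster argued that cancelling the separated charges should pull the reaction along. It also judged the terminal oxygen to be a good nucleophile, and it judged the nitrogen to be a good leaving group. The methyl group was thought to be an easy group to move. The forecaster weighed the two sides and arrived at its guessed barrier.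

B: And the geometry at the top?

A: The forecaster expected the methyl carbon to sit roughly midway, and it expected it to lie a touch closer to the oxygen. It reasoned that the ring would force both partial bonds to be similarly stretched, so the transition state should be central.

B: Then on to the computed structure. Where does the breaking bond start, and where does it stand at the top?

A: The optimised path has C5-N3 measuring 1.45 Å at the reactant end of the path, and the saddle point has C5-N3 measuring 2.01 Å at the transition state. On that distance, the forecast of 2.05 Å for C5-N3 is 0.04 Å longer than the calculated value and counts as a hit.

B: The new bond?

A: The calculation finds C5-O6 measuring 2.07 Å, against C5-O6 measuring 1.41 Å at the product end of the path. The blind forecast of 2.00 Å for C5-O6 at the transition state is 0.07 Å shorter than the calculated value and counts as a hit. But the guess that the methyl carbon would lie a touch closer to the oxygen does not hold: it lies slightly closer to the nitrogen.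

B: How far have the two bonds come by bond order?

A: A convention before that: by bond order is meant the Wiberg bond order in the IAO basis, by charge the IAO charge, at B3LYP-D3(BJ)/def2-SVP. At the saddle point C5-O6 stands at 44% of its change in bond order at the transition state, and C5-N3 stands at 55% of its change in bond order. In the computed bond orders on average the two forming and breaking bonds stand at 49% of their change in bond order. As for the position of the saddle point, the blind forecast that the transition state would be central holds: the transition state is central.

B: Does the path show any pause?

A: Along the path the bonds change in one stage.

B: Now the energies. On what footing?

A: Throughout, energies are given in electronic energy at M06-2X/def2-TZVP//B3LYP-D3(BJ)/def2-SVP in the gas phase, unless something else is named, and a barrier is counted from the minimum at the reactant end of the path. The two ends of the path are separated by a reaction energy of -36.3 kcal/mol in electronic energy between the minima at the two ends of the path at M06-2X/def2-TZVP//B3LYP-D3(BJ)/def2-SVP in the gas phase.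

B: And how high is the climb?

A: The methyl shift has a barrier of 39.9 kcal/mol in electronic energy above the minimum at the reactant end of the path at M06-2X/def2-TZVP//B3LYP-D3(BJ)/def2-SVP in the gas phase. For this height, the blind forecast of 30.0 kcal/mol for the barrier in electronic energy above the minimum at the reactant end of the path at M06-2X/def2-TZVP//B3LYP-D3(BJ)/def2-SVP in the gas phase lies 9.9 kcal/mol under the calculated value.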